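`c1ccc([N-:5][N+:6]#[CH:1])cc1.CC(C)[C:3]#[CH:8]`

Start with the three-atom chain of the first molecule. N5 carries the phenyl ring and a formal negative charge. Its neighbour N6 carries a formal positive charge and is joined by a triple bond to C1, which bears a single hydrogen. The second molecule has a carbon-carbon triple bond between C3 and C8: C3 carries the isopropyl group, and C8 bears a single hydrogen. The reaction as drawn is `c1ccc([N-:5][N+:6]#[CH:1])cc1.CC(C)[C:3]#[CH:8]>>CC(C)[c:3]1[cH:1][n:6][n:5](-c2ccccc2)[cH:8]1`.

Two bonds form, C1-C3 and N5-C8. The two ends of the chain are C1 and N5. C1 is joined to the carbon with the isopropyl group, and N5 to the carbon with the hydrogen. The drawn product holds a ring of five atoms. In it, C1 stands between N6 and C3, and C8 stands between N5 and C3. The phenyl ring stays on N5, the isopropyl group stays on C3, and the formal charges of N5 and N6 are gone. As drawn, from left to right, this step is a 1,3-dipolar cycloaddition of a nitrile imine to an alkyne.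

For what comes, unless something else is named, an energy here is an electronic energy at B3LYP-D3(BJ)/def2-SVP in the gas phase and a barrier is counted from the complex of the two partners. Likewise, bond orders are Wiberg bond orders in the IAO basis.

Where on the path does the transition state lie? The transition state lies at 20% of the stretch of the path in which the bonds change.

The atoms to look at there are the pairs C1 with C3 and N5 with C8, the atoms of the two new bonds. At 20% of the stretch of the path in which the bonds change, the electronic energy at B3LYP-D3(BJ)/def2-SVP in the gas phase is 11.3 kcal/mol above the complex of the two partners, with C1-C3 at 2.29 Å (bond order 0.24), N5-C8 at 2.49 Å (0.17).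

How high does the transition state stand? The calculation gives an 11.3 kcal/mol barrier in electronic energy above the complex of the two partners at B3LYP-D3(BJ)/def2-SVP in the gas phase. Beside it stands a 13.5 kcal/mol barrier in electronic energy above the complex of the two partners at ωB97M-V/def2-TZVP//B3LYP-D3(BJ)/def2-SVP in the gas phase.

How far have the bond changes come at the transition state? Judged by how far the bond changes have come at the transition state, 16% on average (under 40% early, over 60% late), the transition state is early; the per cent of the stretch says where it lies on the way, which is another measure.

The path has a single stage. Then the two pairs of atoms come up again: C1 with C3, N5 with C8. At 76% of the stretch of the path in which the bonds change, the electronic energy at B3LYP-D3(BJ)/def2-SVP in the gas phase is 42.9 kcal/mol below the complex of the two partners, with C1-C3 at 1.48 Å (bond order 1.11), N5-C8 at 1.87 Å (0.87).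

From the point at 76% of that stretch the energy has 58.6 kcal/mol yet to fall to the minimum at the product end of the path. The calculation ends on a reaction energy that comes to -101.5 kcal/mol in electronic energy between the minima at the two ends of the path at B3LYP-D3(BJ)/def2-SVP in the gas phase.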